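`C[N:9]=[N+:1]=[N-:8].CC(=O)O[CH:2]=[CH2:3]`

Five atoms, N9, N1, N8, C3 and C2, make up the ring in which the bonds change in `C[N:9]=[N+:1]=[N-:8].CC(=O)O[CH:2]=[CH2:3]>>CC(=O)O[C@H:2]1[N:9](C)[N:1]=[N:8][CH2:3]1`. As drawn, from left to right, this step is a 1,3-dipolar cycloaddition of an azide to an alkene.

On the left stand two molecules. In `C[N:9]=[N+:1]=[N-:8]` the three nitrogens form an open chain of N9, N1 and N8, where N9 carries the methyl group, N1 bears the formal positive charge and N8 the formal negative charge. In `CC(=O)O[CH:2]=[CH2:3]` a double bond joins C2 to C3. C2 carries one hydrogen and the ester oxygen, and C3 is a methylene end. On the right, `CC(=O)O[C@H:2]1[N:9](C)[N:1]=[N:8][CH2:3]1` holds a ring of five atoms, with the methyl group still on N9, the ester oxygen still on C2 and a double bond between N1 and N8. Inside that ring N9 is bonded to C2 and to N1, and C3 is bonded to N8 and to C2. Two bonds form, N9-C2 and N8-C3. Each new bond joins an end of the nitrogen chain to one carbon of the double bond. N9-N1 drops to a single bond, and C2-C3 drops to a single bond.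

The height of the barrier and the place of the transition state on the path lie beyond the drawing, and the calculation has to supply them. The setting, unless another is named: electronic energy, B3LYP-D3(BJ)/def2-SVP, the gas phase, with a barrier measured from the complex of the two partners. Charges are IAO charges and bond orders are Wiberg bond orders in the IAO basis.

The pairs to look at are N9 with C2 and N8 with C3. 3% into the stretch of the path in which the bonds change, the electronic energy at B3LYP-D3(BJ)/def2-SVP in the gas phase stands at 9.5 kcal/mol above the complex of the two partners; N9-C2 is 2.50 Å long (bond order 0.06), N8-C3 is 2.61 Å long (0.05).

Where does the transition state lie? The transition state is reached at 45% of the stretch of the path in which the bonds change. How high is the barrier to that point? The calculation gives a 19.5 kcal/mol barrier above the complex of the two partners, in electronic energy at B3LYP-D3(BJ)/def2-SVP in the gas phase, next to a 23.6 kcal/mol barrier above the complex of the two partners, in electronic energy at ωB97M-V/def2-TZVP//B3LYP-D3(BJ)/def2-SVP in the gas phase. How far have the two forming bonds come at the transition state? Early or late is judged here by the bond orders: on average the two forming bonds have come 36% of their way at the transition state (early under 40%, late over 60%), which makes it early; the place on the way, in per cent of the stretch, is a second measure. The path has a single stage.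

The same two pairs, N9 with C2 and N8 with C3, are the ones to look at on the stretch beyond the transition state. 77% into the stretch of the path in which the bonds change, the electronic energy at B3LYP-D3(BJ)/def2-SVP in the gas phase stands at 4.5 kcal/mol above the complex of the two partners; N9-C2 is 1.82 Å long (bond order 0.71), N8-C3 is 1.73 Å long (0.82).

At 77% of that stretch the path is not yet at its end: the energy there lies 29.5 kcal/mol above the minimum at the product end of the path. The step carries a reaction energy of -25.0 kcal/mol between the minima at the two ends of the path, in electronic energy at B3LYP-D3(BJ)/def2-SVP in the gas phase.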